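Which bonds change first in this ether on its way to the aldehyde, and how high is the barrier?

Let us begin with the drawing, and take it slowly: `C[Si](C)(C)O/[CH:8]=[CH:7]/[O:9][CH2:6]/[CH:3]=[CH:1]\C>>C[Si](C)(C)O[C@H:8]([C@H:1](C)[CH:3]=[CH2:6])[CH:7]=[O:9]`. On the left, C8 carries the trimethylsilyloxy group and is double-bonded to C7. C7 is bonded to O9, O9 to the methylene carbon C6, and C6 to C3. C3 is double-bonded to C1, and C1 bears a methyl group. On the right, C8 still carries the trimethylsilyloxy group, C1 still bears its methyl group, and C7 and O9 now form an aldehyde group. Comparing the two sides, C8-C1 forms and O9-C6 breaks. C7-O9 rises to a double bond, and so does C6-C3, while C8-C7 and C3-C1 each drop to a single bond.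

The step drawn here, read from left to right, is a Claisen-type [3,3]-sigmatropic rearrangement of an allyl vinyl or allyl aryl ether, sulfide or amine.

Before any number, here is what a forecaster expected from the structures alone. The forecaster expected the silyloxy group to lower the barrier relative to a bare allyl vinyl ether, and it reasoned that the carbonyl developing at C7 would be a strong driving force. The forecaster reasoned that O9-C6 should change earlier than C8-C1, because breaking it would give a stabilised oxocarbenium-like fragment and an allyl fragment, but it was mistaken about the first fragment, which would resemble an enolate or an enoxy radical. The forecaster judged that the transition state should be central, and it expected the path to run in one stage with no intermediate.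

Now we can walk along the path, and two conventions come along. Unless the sentence names something else, read every energy as electronic energy at B3LYP-D3(BJ)/def2-SVP in the gas phase and every barrier as measured from the minimum at the reactant end of the path. Throughout, by bond order is meant the Wiberg bond order in the IAO basis.

Keep your eye on C8-C1 and O9-C6. At 25% of the stretch of the path in which the bonds change, the electronic energy at B3LYP-D3(BJ)/def2-SVP in the gas phase is 19.9 kcal/mol above the minimum at the reactant end of the path, with C8-C1 at 2.54 Å (bond order 0.14), O9-C6 at 1.82 Å (0.59).

Where does the transition state lie? The transition state comes at 39% of the stretch of the path in which the bonds change. The blind forecast that the transition state would be central holds: early or late is judged here by the bond orders: on average the two forming and breaking bonds have come 43% of their way at the transition state (early under 40%, late over 60%), which makes it central; the place on the way, in per cent of the stretch, is a second measure.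

And do the two bonds change together or one after the other? The blind forecast that O9-C6 would change before C8-C1 along the path holds: along the path C8-C1 lags behind O9-C6. In numbers, O9-C6 has made half of its change by 33% of the stretch of the path in which the bonds change, and C8-C1 has made half of its change by 59% of that stretch. At the saddle point itself, at the transition state, O9-C6 is further along than C8-C1.

On the shape of the path, the blind forecast that the path would run in one stage holds: the path has a single stage.

How high is the saddle point, then? The calculation returns a barrier of 28.7 kcal/mol at ωB97M-V/def2-TZVP//B3LYP-D3(BJ)/def2-SVP in the gas phase, in electronic energy, above the minimum at the reactant end of the path. Beside it stands a barrier of 21.9 kcal/mol at B3LYP-D3(BJ)/def2-SVP in the gas phase, in electronic energy, above the minimum at the reactant end of the path. The blind forecast of 25.0 kcal/mol for the barrier in electronic energy above the minimum at the reactant end of the path at B3LYP-D3(BJ)/def2-SVP in the gas phase lies 3.1 kcal/mol over the calculated value.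

Now return to C8-C1 and O9-C6 on the far side of the saddle point. At 96% of the stretch of the path in which the bonds change, the electronic energy at B3LYP-D3(BJ)/def2-SVP in the gas phase is 1.2 kcal/mol below the minimum at the reactant end of the path, with C8-C1 at 1.70 Å (bond order 0.85), O9-C6 at 2.52 Å (0.03).

The path goes on beyond the point at 96% of that stretch: the energy there is still 15.7 kcal/mol above the minimum at the product end of the path. The step has a -16.9 kcal/mol reaction energy at B3LYP-D3(BJ)/def2-SVP in the gas phase, in electronic energy, between the minima at the two ends of the path.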